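`C[C-:2]=[N+:4]=[C:8](C)N.O[CH3:6]`

You read the bonds to make and break, C6-C2, C8-H6 and C6-H6, straight from the drawn reaction: `C[C-:2]=[N+:4]=[C:8](C)N.O[CH3:6]>>C/[C:2](=[N:4]/[CH:8](C)N)[CH2:6]O`. The steps of one class all share one pattern of changing bonds between the same elements; in this step a carbon-carbon bond forms, a carbon-hydrogen bond forms, a carbon-hydrogen bond breaks and a carbon-nitrogen double bond becomes a single bond; the members are steps that start from two molecules, taken from a public data set and computed anew. Of a structure only the changing bonds, and which of them have an atom in common, decide on membership; 10 non-hydrogen atoms is the largest member's size. What are the two molecules on the left? One holds a run of three atoms, C2, N4 and C8, joined by two double bonds. C2 carries a methyl group and a formal negative charge, N4 carries a formal positive charge, and C8 carries a methyl group and an amino group. The other molecule is methanol, and its carbon, C6, bears the hydroxyl group and three hydrogens, one of them named H6. What happens at C6? C6-H6 breaks, and C6-C2 forms, a new carbon-carbon bond between the two molecules. Where does H6 end up? On C8, where C8-H6 forms. And the run of three atoms? C8-N4 drops to a single bond. What is new in the product? It is one molecule with no formal charges: C2 now bears a hydroxymethyl group as well as its methyl group, and C8 bears the former H6 as well as its methyl and amino groups. Measured from the separated molecules, the two barriers share one level, B3LYP-D3(BJ)/def2-SVP, which also gave geometries and harmonic frequencies; each gas counts as ideal, 1 atm, 298.15 K; in this class two molecules meet at the saddle point. A free energy of activation holds more than the electronic barrier: the changes in zero-point energy and thermal enthalpy, and the entropy change times minus the temperature. This step's barrier: 33.1 kcal/mol in electronic energy, 44.3 kcal/mol in free energy; the correction is +11.2 kcal/mol. The entropy term alone comes to +12.6 kcal/mol: at the saddle point two molecules move as one unit, and free motion has turned into vibration. Four in five of 64 counted steps of the class show a correction from +8.0 kcal/mol to +11.4 kcal/mol, median +9.7 kcal/mol; this step's correction lies inside that range. A margin of 1.7 kcal/mol around the electronic barrier plus 9.7 kcal/mol took in at least four in five of these steps: keep it for a further step. Here: 33.1 kcal/mol plus 9.7 kcal/mol makes 42.8 kcal/mol, against 44.3 kcal/mol computed: 1.5 kcal/mol apart, inside the margin.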